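The bonds to make and break can be read straight off the drawing, `c1cc([C:5]2([C:8](=[O:6])[N-:1][Br:9])CC2)co1>>c1cc([C:5]2([N:1]=[C:8]=[O:6])CC2)co1.[Br-:9]`: C5-N1 forms, while C5-C8 and N1-Br9 break. As drawn, from left to right, this step is a Hofmann rearrangement of an N-haloamide anion to an isocyanate and a halide ion. The starting anion carries a three-membered carbon ring and a furan ring. C5 belongs to the three-membered ring and also bears the furan ring, so the carbon that changes partners has both rings on it. C8 holds O6 and N1, and N1 holds Br9 and the formal negative charge. On the way to the product, C8-N1 rises to a double bond.

For anyone planning around this step, the first question is simple: does the carbon shift from C8 to N1 belong to the same event as the loss of bromine, or does the path pass through a stop on the way? The path has a single stage. What does the saddle point look like, then? The optimised anion has C5-C8 at 1.54 Å at the reactant end of the path and N1-Br9 at 1.96 Å. The saddle point shows 2.05 Å for C5-N1 and 1.69 Å for C5-C8 and 2.56 Å for N1-Br9 at the transition state. The finished isocyanate has C5-N1 at 1.43 Å at the product end of the path.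

Bond orders are Wiberg bond orders in the IAO basis and charges are IAO charges, at B3LYP-D3(BJ)/ma-def2-SVP (with p functions on hydrogen). How far has each of the three bonds come? N1-Br9 stands at 65% of its change in bond order at the transition state, C5-C8 stands at 35% of its change in bond order and C5-N1 stands at 26% of its change in bond order. Bond by bond, at the transition state, N1-Br9 is further along than C5-C8, and at the transition state, N1-Br9 is further along than C5-N1. As for the sequence, along the path C5-N1 lags behind N1-Br9. On average the three forming and breaking bonds stand at 42% of their change in bond order at the transition state, and the saddle point is central.

Where does the negative charge sit by then? Br9 starts with a charge of -0.10 e on Br9 at the reactant end of the path and reaches a charge of -0.71 e on Br9 at the transition state. N1 starts with a charge of -0.57 e on N1 at the reactant end of the path and reaches a charge of -0.36 e on N1 at the transition state.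

What does the step cost, and where does it end? The level is ωB97M-V/def2-TZVP//B3LYP-D3(BJ)/ma-def2-SVP (with p functions on hydrogen) in a conductor-like polarizable continuum model of water, the energies are given in free energy (harmonic, 1 atm) and a barrier is counted from the minimum at the reactant end of the path, unless something else is named; the geometries were optimised in that medium too. The climb to the saddle point comes out as a 16.5 kcal/mol barrier above the minimum at the reactant end of the path, in free energy (harmonic, 1 atm) at ωB97M-V/def2-TZVP//B3LYP-D3(BJ)/ma-def2-SVP (with p functions on hydrogen) in a conductor-like polarizable continuum model of water. The step closes with a reaction energy of -42.7 kcal/mol between the minima at the two ends of the path, in free energy (harmonic, 1 atm) at ωB97M-V/def2-TZVP//B3LYP-D3(BJ)/ma-def2-SVP (with p functions on hydrogen) in a conductor-like polarizable continuum model of water.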